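`C[C:6](=[CH2:2])[CH:4]=[O:3].C/[CH:9]=[CH:8]/C`

We begin with what sits on and next to the atoms that react. C6 carries a methyl group and stands between the methylene end C2 and the aldehyde carbon C4, which is double-bonded to O3. In the partner, C8 and C9 share a double bond, and each of them carries one methyl group. On the board the step reads `C[C:6](=[CH2:2])[CH:4]=[O:3].C/[CH:9]=[CH:8]/C>>C[C:6]1=[CH:4][O:3][C@@H:8](C)[C@H:9](C)[CH2:2]1`.

As drawn, from left to right, this step is a hetero-Diels-Alder reaction of a heterodiene with an alkene.

Let us read the changes off the drawing. C2-C9 forms, and O3-C8 forms. C6-C4 rises to a double bond, C2-C6 drops to a single bond, C4-O3 drops to a single bond, and C9-C8 drops to a single bond. In the product C2, C6, C4, O3, C8 and C9 make a ring of six atoms.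

What would one predict from these structures alone? The forecaster expected one transition state and no intermediate, with both new bonds made in a single event. It reasoned that C2 would carry partial positive character and that two carbon p orbitals would overlap better, so C2-C9 should run ahead of O3-C8. The forecaster thought that oxygen would hold its lone pairs tightly, and it argued that O3-C8 would be the reluctant bond. The forecaster judged the step moderately exothermic, so it expected a transition state near the middle of the path. The forecaster reasoned that neither partner would be activated, and it guessed a figure for the barrier from that.

Now we walk along the path from the reactant end. What follows is electronic energy at B3LYP-D3(BJ)/def2-SVP in the gas phase, with each barrier counted from the complex of the two partners, wherever nothing else is named. The bond orders are of Wiberg's kind, in the IAO basis.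

Where does the transition state lie? The transition state lies at 46% of the stretch of the path in which the bonds change.

For the climb to that point we have a 28.4 kcal/mol barrier at ωB97M-V/def2-TZVP//B3LYP-D3(BJ)/def2-SVP in the gas phase, in electronic energy, above the complex of the two partners. Beside it stands a 23.3 kcal/mol barrier at B3LYP-D3(BJ)/def2-SVP in the gas phase, in electronic energy, above the complex of the two partners. The blind forecast of 27.0 kcal/mol for the barrier in electronic energy above the complex of the two partners at B3LYP-D3(BJ)/def2-SVP in the gas phase proved 3.7 kcal/mol too high.

On the place of that saddle point, the blind forecast that the transition state would be central does not hold: early or late is judged here by the bond orders: on average the two forming bonds have come 39% of their way at the transition state (early under 40%, late over 60%), which makes it early; the place on the way, in per cent of the stretch, is a second measure.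

Do the two new bonds change together or one after the other? The blind forecast that C2-C9 would change before O3-C8 along the path has the numbers leaning for it: they put C2-C9 ahead, though not by enough on every measure for a firm call.

And how many stages does the path have? The forecast that the path would run in one stage holds: along the path the bonds change in one stage.

Let us keep our eyes on C2-C9 and O3-C8: at 50% of the stretch of the path in which the bonds change, the electronic energy at B3LYP-D3(BJ)/def2-SVP in the gas phase is 23.1 kcal/mol above the complex of the two partners, with C2-C9 at 1.94 Å (bond order 0.57), O3-C8 at 2.22 Å (0.31).

Staying with C2-C9 and O3-C8, at 97% of that stretch the energy is -9.3 kcal/mol, with C2-C9 at 1.56 Å (bond order 0.97), O3-C8 at 1.62 Å (0.83).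

At 97% of that stretch the path is not yet at its end: the energy there lies 18.0 kcal/mol above the minimum at the product end of the path. The calculation gives a -27.3 kcal/mol reaction energy at B3LYP-D3(BJ)/def2-SVP in the gas phase, in electronic energy, between the minima at the two ends of the path.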